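Notes to self on this one, to reread later. Groups on the reacting atoms, read straight off the drawing: `Br[C:1]#[N+:9][O-:8].C/[CH:6]=[CH:5]/c1ccccc1Cl>>C[C@H:6]1[C:1](Br)=[N:9][O:8][C@@H:5]1c1ccccc1Cl`. On the left partner, C1 carries the bromine and is drawn triple-bonded to N9, which carries the positive formal charge; O8 is bonded to N9 and carries the negative one. On the alkene, C6 carries the methyl group and one hydrogen, and C5 carries one hydrogen and the chlorophenyl ring, with the chlorine on the ring carbon next to the one joined to C5. The methyl group and the ring are drawn trans across C6-C5.

As drawn, from left to right, this step is a 1,3-dipolar cycloaddition of a nitrile oxide to an alkene.

Two bonds form, C1-C6 and O8-C5. So the carbon with the bromine ends up joined to the carbon with the methyl group, and the oxygen to the carbon with the aryl ring. C6-C5 drops to a single bond. C1-N9 is drawn triple on the left and double on the right. O8-N9 is drawn single on both sides. The new ring on the right has five atoms: one oxygen, one nitrogen and three carbons. The bromine, the methyl group and the chlorophenyl ring all stay on it as substituents, and C5 and C6 are drawn as stereocentres.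

Now the path, from the reactant end. Here the level is B3LYP-D3(BJ)/def2-SVP in the gas phase, energies are told in electronic energy and a barrier is measured from the complex of the two partners, save where something else is named. By bond order is meant the Wiberg bond order in the IAO basis, by charge the IAO charge. The atoms to watch are C1 with C6 and O8 with C5. 1% of the way along the stretch of the path in which the bonds change, the electronic energy at B3LYP-D3(BJ)/def2-SVP in the gas phase lies 6.7 kcal/mol above the complex of the two partners; C1-C6 measures 2.57 Å (bond order 0.06), O8-C5 measures 2.70 Å (0.04).

Where does the transition state lie? The transition state is reached at 23% of the stretch of the path in which the bonds change.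

How high is the barrier? The climb comes out as a 10.2 kcal/mol barrier above the complex of the two partners, in electronic energy at B3LYP-D3(BJ)/def2-SVP in the gas phase. Beside it stands a 13.9 kcal/mol barrier above the complex of the two partners, in electronic energy at ωB97M-V/def2-TZVP//B3LYP-D3(BJ)/def2-SVP in the gas phase.

And how far have the forming bonds moved at that point? The two forming bonds have made 21% of their change in bond order at the transition state, on average: by that measure (under 40% early, over 60% late) it is early; where it lies on the way, in per cent of the stretch, is another measure.

Look again at C1-C6 and O8-C5. 24% of the way along the stretch of the path in which the bonds change, the electronic energy at B3LYP-D3(BJ)/def2-SVP in the gas phase lies 10.2 kcal/mol above the complex of the two partners; C1-C6 measures 2.23 Å (bond order 0.28), O8-C5 measures 2.51 Å (0.16). The point at 24% of that stretch is not the path's end: its energy stands 54.9 kcal/mol above the minimum at the product end of the path. The step has a reaction energy that comes to -44.7 kcal/mol between the minima at the two ends of the path, in electronic energy at B3LYP-D3(BJ)/def2-SVP in the gas phase.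

Do C1-C6 and O8-C5 change together, or one after the other? Along the path C1-C6 changes before O8-C5. C1-C6 is half changed at 37% of the stretch of the path in which the bonds change, and O8-C5 is half changed at 59% of that stretch. Along the path the bonds change in one stage. This step's reaction energy is better taken from ωB97M-V/def2-TZVP, which on the same geometries gives -54.9 kcal/mol.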